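`[CH2:3]=[N+:8]=[N-:5].CC/[CH:4]=[CH:7]/C=O`

Five atoms make up the ring in which everything happens here: C3, N8 and N5 from one partner, C4 and C7 from the other. The first partner is `[CH2:3]=[N+:8]=[N-:5]`, a chain of three atoms with a methylene end at C3, a formally positive N8 in the middle and a formally negative N5 at the other end. The second partner is `CC/[CH:4]=[CH:7]/C=O`, an aldehyde with a carbon-carbon double bond next to the formyl group. C7 is the alkene carbon that carries the formyl group, and C4 is the one that carries the ethyl group. The product is `CC[C@@H:4]1[N:5]=[N:8][CH2:3][C@H:7]1C=O`, a ring as drawn of five members, with the ethyl and formyl groups on neighbouring ring carbons.

Reading the two sides against each other gives the list of changes. C3-C7 forms, and N5-C4 forms. C3-N8 drops to a single bond, and C7-C4 drops to a single bond. In the product N8 and N5 are joined by a double bond and the formal charges are gone. At the transition state the reacting atoms form a ring of five atoms, and the aldehyde partner is s-trans.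

That leaves the questions a chemist wants settled. Do the two new bonds close as a pair, or does one end of the three-atom chain attach while the other waits? How high is the climb? And what do the two closing distances look like near each end of the path?

Two conventions are needed for what comes next. On wording, by bond order is meant the Wiberg bond order in the IAO basis, by charge the IAO charge. On energies, unless something else is named, an energy here is an electronic energy at B3LYP-D3(BJ)/def2-SVP in the gas phase, and a barrier is counted from the complex of the two partners.

Start at the reactant end and look at the two gaps, carbon to carbon and nitrogen to carbon. In the calculation, 4% into the stretch of the path in which the bonds change, the electronic energy at B3LYP-D3(BJ)/def2-SVP in the gas phase stands at 7.4 kcal/mol above the complex of the two partners; C3-C7 is 2.76 Å long (bond order 0.05), N5-C4 is 2.57 Å long (0.07).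

The top of the path comes next, and the thing to ask there is the height. The computed path has a barrier in electronic energy above the complex of the two partners at B3LYP-D3(BJ)/def2-SVP in the gas phase that comes to 17.3 kcal/mol. A second energy on the same geometry gives a barrier in electronic energy above the complex of the two partners at ωB97M-V/def2-TZVP//B3LYP-D3(BJ)/def2-SVP in the gas phase that comes to 18.4 kcal/mol.

Now go past the top, toward the product, and look at the same two gaps again, along with the energy. There, 76% into the stretch of the path in which the bonds change, the electronic energy at B3LYP-D3(BJ)/def2-SVP in the gas phase stands at 1.9 kcal/mol above the complex of the two partners; C3-C7 is 1.85 Å long (bond order 0.77), N5-C4 is 1.87 Å long (0.73).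

What remains is the question of timing for the two ends of the chain. Followed over the whole path, along the path N5-C4 and C3-C7 change together.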